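`C[C:2](=[O:7])[CH:4](C)C.[NH2+]=[C-:3][NH2:6]>>C[C:2]([OH:7])=[C:4](C)C.[H]/[N:6]=[CH:3]\N` On the way to the transition state, is it the oxygen atom of the carbonyl group whose charge changes most toward the negative side? As drawn, a ketone with a methyl group and an isopropyl group at its carbonyl carbon meets a diamino carbene written with separated formal charges; the products are an enol and a formamidine. The bonds C3-H4 and O7-H6 form, while C4-H4 and H6-N6 break. As to the names of the two molecules, partner A is `[NH2:6][C-:3]=[NH2+]`, which bears H6, C3 and N6, and partner B is `C[C:2](=[O:7])[CH:4](C)C`, which bears C2, C4, H4 and O7. In the computed path, where the path begins and where it ends, the molecules lie side by side in one complex.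

Atom by atom, the IAO charge, at B3LYP-D3(BJ)/def2-SVP, in e at the reactant end of the path, then at the transition state, then at the product end: C3 -0.12, 0.09, 0.16; H4 0.17, 0.18, 0.15; C4 -0.14, -0.22, -0.09; C2 0.40, 0.34, 0.20; O7 -0.42, -0.54, -0.52; H6 0.28, 0.30, 0.33; N6 -0.42, -0.40, -0.48. O7 is the carbonyl oxygen of partner B, doubly bonded to C2 in the drawing, and the largest shift toward negative charge among the named atoms on the way to the transition state is O7's: 0.12 e. C3 is the carbon of partner A that stands between the two nitrogen atoms and is drawn with the negative formal charge; the largest shift toward positive charge among the named atoms on the way to the transition state is C3's: 0.21 e.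

Again reactant end, transition state, product end of the path: the Wiberg orders (IAO basis, at B3LYP-D3(BJ)/def2-SVP) of the bonds that change: C3-H4 0.03, 0.50, 0.91; O7-H6 0.06, 0.11, 0.72; C4-H4 0.88, 0.37, 0.00; H6-N6 0.84, 0.77, 0.15; C2-C4 0.97, 1.22, 1.73; C2-O7 1.83, 1.56, 1.08; as drawn, C3-N6 also goes from single to double, and the bond from C3 to the other nitrogen from double to single. H4 is the single hydrogen on C4, the carbon of the isopropyl group next to the carbonyl group, and H6 sits on the amino nitrogen N6; of the bonds that form or break, C4-H4, which breaks, has come furthest at the transition state, 58% of its change in bond order, and O7-H6, which forms, least, 8%. For the two molecules taken separately, each carrying its own part of the breaking bonds C4-H4 and H6-N6, to reach its shape at the transition state partner B needs 32.5 kcal/mol of electronic energy and partner A 3.3 kcal/mol at B3LYP-D3(BJ)/def2-SVP in the gas phase: the larger part of the distortion is partner B's. The calculation places an electronic interaction energy of -31.3 kcal/mol between the two distorted partners at the transition state at B3LYP-D3(BJ)/def2-SVP in the gas phase. The Wiberg orders of an atom's own changing bonds, summed at the reactant end of the path, then at the transition state, then at the product end: O7 (O7-H6 and C2-O7): 1.89, 1.67, 1.80, with its lowest value at the transition state. For this double hydrogen transfer from C4 and N6 the calculation yields a barrier of 14.7 kcal/mol in electronic energy above the separated molecules at ωB97M-V/def2-TZVP//B3LYP-D3(BJ)/def2-SVP in the gas phase.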